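`[C@H]12C[C@@H](C[C@H]1[C@@H]2[C@@H](CC)NC(c1cc(c(Cl)cc1)F)=O)n1cnc2c1cc(F)[c:6](c2)[F:8].C[S-:3]`

A: Look at C6 in the reaction as drawn: `[C@H]12C[C@@H](C[C@H]1[C@@H]2[C@@H](CC)NC(c1cc(c(Cl)cc1)F)=O)n1cnc2c1cc(F)[c:6](c2)[F:8].C[S-:3]>>O=C(c1ccc(c(F)c1)Cl)N[C@H](CC)[C@H]1[C@@H]2C[C@H](C[C@@H]21)n1cnc2c[c:6](c(F)cc12)[S:3]C.[F-:8]`. C6 bears F8, one neighbouring ring carbon bears a second fluorine, and the other neighbour bears a hydrogen. The fluorinated ring has six carbons and is fused to a five-membered ring holding two nitrogens.

B: And the other reactant?

A: It is a methyl group on S3, and S3 carries the negative charge as drawn. Between the two sides, C6-S3 forms and C6-F8 breaks, and F8 appears as fluoride.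

B: How do we class that?

A: The drawing shows an attack of an anionic nucleophile on a halogen-bearing aromatic carbon.

B: What would one expect from the structures alone?

A: The forecaster reasoned that the sulfur anion is a moderate nucleophile and that fluoride is a poor leaving group. It reasoned that the transition state should be fairly late. Such a structure should show the new carbon-sulfur bond close to formed and the carbon-fluorine bond clearly stretched.

B: And the height of the barrier?

A: The forecaster argued that attraction between the ion and the large substrate should hold the electronic energy of the transition state close to that of the separated species. The forecaster reasoned that the small anion's lost translational and rotational freedom should add a free-energy cost on top of that.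

B: Then show me the saddle point.

A: Charges and Wiberg bond orders were taken from GFN2-xTB. The computed structure has lengths of 2.24 Å for C6-S3 and 1.39 Å for C6-F8 at the saddle. Its bonds carry a bond order of 0.42 for C6-S3 and a bond order of 0.92 for C6-F8.

B: Set those lengths beside the two sides of the reaction.

A: Outside the saddle point, the computation yields C6-F8 of length 1.35 Å at the reactant end and a C6-S3 distance of 1.77 Å at the path's product end. On the new bond: the blind forecast of 2.05 Å for C6-S3 at the saddle point proved 0.19 Å too short. The guess of 1.80 Å for C6-F8 came out 0.41 Å too long.

B: Which partner gives electrons?

A: The methanethiolate has given up charge at the saddle point, and the substrate has taken up charge at the saddle point.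

B: Now the energy. How high is the step?

A: The zero is the separate molecules, in gas-phase free energy (Grimme's treatment of low modes, at 298 K and 1 atm), unless noted. A neural network potential named OrbMol v2 yielded both energies and geometries. This step has a 14.7 kcal/mol barrier. The blind forecast of 18.0 kcal/mol for the barrier lay 3.3 kcal/mol too high. The path was followed from one initial conformer.

B: And how do the two sides of the reaction compare?

A: The calculation assigns the step a reaction energy of 3.4 kcal/mol, between the isolated, relaxed molecules of both sides. The potential approximates ωB97M-V with def2-TZVPD. To match DFT on similar steps, the energy of the saddle point was lowered by three tenths of a kcal/mol.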